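Let us start with what the board shows. Here is the chloro member as drawn: `C[C:3](=[CH2:6])[C:7](Cl)=[CH2:5].FC(F)C[CH:9]=[O:4]>>C[C:3]1=[C:7](Cl)[CH2:5][C@@H:9](CC(F)F)[O:4][CH2:6]1`. The diene `[CH2:6]=[C:3](C)[C:7](=[CH2:5])Cl` has two methylene ends, C5 and C6. C5 hangs on C7, which carries the chlorine, and C6 hangs on C3, which carries a methyl group. The aldehyde `[O:4]=[CH:9]CC(F)F` has its carbonyl carbon C9 and its oxygen O4, and the chain on C9 ends in two fluorine atoms. Two bonds form, C5-C9 and C6-O4. In the drawn product C7-C3 rises to a double bond, C5-C7 drops to a single bond, C3-C6 drops to a single bond, and C9-O4 drops to a single bond too. The product is a ring of six atoms.

Now we make one change. The methoxy member has the diene `[CH2:6]=[C:3](C)[C:7](=[CH2:5])OC`, with a methoxy group on C7 where the chlorine stood. Everything else stays as drawn. C7 forms neither new bond, and it sits next to C5, which forms C5-C9.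

What would we say from the structures alone? The forecaster reasoned that the fluorines would pull electron density out of the carbonyl. It reasoned that the barrier should turn on how well the diene pushes density toward C9. The forecaster expected a methoxy group on C7 to push density strongly toward C5. The forecaster expected a chlorine on C7 to donate weakly and to withdraw density as well. The forecaster concluded that the methoxy member would have the lower barrier by a clear gap.

What follows is electronic energy at ωB97M-V/def2-TZVP on geometries from B3LYP-D3(BJ)/def2-SVP in the gas phase, with each barrier counted from the separated molecules, wherever nothing else is named. The members are compared by their exo transition states, and the endo ones are left out. On the ordering of the two members, the blind forecast that the methoxy member would have the lower barrier holds: the barrier in electronic energy above the separated molecules at ωB97M-V/def2-TZVP//B3LYP-D3(BJ)/def2-SVP in the gas phase for the chloro member, 23.2 kcal/mol, is higher than that for the methoxy member, 21.7 kcal/mol. The blind forecast of 5.0 kcal/mol for the gap by which the methoxy member would lie below the other, both barriers taken in electronic energy above the separated molecules at ωB97M-V/def2-TZVP//B3LYP-D3(BJ)/def2-SVP in the gas phase, came out 3.5 kcal/mol too large. Read from one member to the other, the barrier in electronic energy above the separated molecules at ωB97M-V/def2-TZVP//B3LYP-D3(BJ)/def2-SVP in the gas phase of the chloro member lies 1.5 kcal/mol above that of the methoxy member.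

Now we look at each transition state, one bond at a time. The chlorine and the methoxy group each sit next to C5, and the bond to ask about next is C5-C9. C5-C9 at the transition state of the methoxy member, 1.90 Å, is shorter than that bond at the transition state of the chloro member, 2.01 Å. The partner bond at the other end of the diene is C6-O4. C6-O4 at the transition state of the chloro member, 2.11 Å, is shorter than that bond at the transition state of the methoxy member, 2.22 Å.

Lengths are one view; now we ask how far each bond has come in order. By bond order is meant the Wiberg bond order in the IAO basis, at B3LYP-D3(BJ)/def2-SVP. For the pair of forming bonds, the mean share of their change in bond order that the two forming bonds have made at the transition state of the methoxy member, 41%, and that at the transition state of the chloro member, 41%, are about the same. Within each member we can set one forming bond against the other. C5-C9 is further along than C6-O4 at the transition state of the methoxy member, and at the transition state of the chloro member, C6-O4 is less advanced than C5-C9. How evenly do the two bonds change? The synchronicity at the transition state of the chloro member, 0.79, is larger than that at the transition state of the methoxy member, 0.63. The transition state is central in both members.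

Where does each step end? The reaction energy in electronic energy between the separate, relaxed molecules of the two sides at ωB97M-V/def2-TZVP//B3LYP-D3(BJ)/def2-SVP in the gas phase for the methoxy member, -27.6 kcal/mol, is higher than that for the chloro member, -32.9 kcal/mol.

Does the C6-O4 distance at the transition state go along with the barrier here?

In this pair the lower barrier in electronic energy above the separated molecules at ωB97M-V/def2-TZVP//B3LYP-D3(BJ)/def2-SVP in the gas phase goes with the longer C6-O4 distance at the transition state.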